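`O=[C:8]=[C:7](Cl)Cl.CC[C:6]#[C:3]C(C)(C)C`

The bonds to be made are C7-C6 and C8-C3, and the reaction as drawn is `O=[C:8]=[C:7](Cl)Cl.CC[C:6]#[C:3]C(C)(C)C>>CC[C:6]1=[C:3](C(C)(C)C)[C:8](=O)[C:7]1(Cl)Cl`. The step drawn here, read from left to right, is a [2+2] cycloaddition of a ketene with an alkyne to a cyclobutenone. Reading the labels, C7 carries the two chlorine atoms and C8 the oxygen of the ketene, while C6 carries the ethyl group and C3 the tert-butyl group of the alkyne. Nothing is drawn as broken outright. C7-C8 drops to a single bond, and C3-C6, triple on the left, stands as a double bond on the right. The new ring as drawn has four carbon atoms, with the carbonyl group at C8 and both chlorine atoms at C7.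

The saddle point of this step and the minima on both sides were optimised at B3LYP-D3(BJ)/def2-SVP in gas phase. Every other level in this discussion is a single point on those structures. How high is the barrier at the level of the geometry? What do the other levels give on the same structures? And how far, and in which direction, does each value stand from that of the geometry's own level?

Energies are given in electronic energy at B3LYP-D3(BJ)/def2-SVP in the gas phase and a barrier is counted from the complex of the two partners, unless something else is named. The starting value for this discussion is an 11.3 kcal/mol barrier in electronic energy above the complex of the two partners at B3LYP-D3(BJ)/def2-SVP in the gas phase. The first of the single points brings a 10.5 kcal/mol barrier in electronic energy above the complex of the two partners at B3LYP/6-31G(d)//B3LYP-D3(BJ)/def2-SVP in the gas phase. The next, on the same saddle point, yields an 11.7 kcal/mol barrier in electronic energy above the complex of the two partners at B3LYP-D3(BJ)/def2-TZVP//B3LYP-D3(BJ)/def2-SVP in the gas phase. The third single point comes to a 14.4 kcal/mol barrier in electronic energy above the complex of the two partners at M06-2X/def2-TZVP//B3LYP-D3(BJ)/def2-SVP in the gas phase. The fourth gives this step a 7.8 kcal/mol barrier in electronic energy above the complex of the two partners at PBE0-D3(BJ)/def2-SVP//B3LYP-D3(BJ)/def2-SVP in the gas phase. The fifth and final one yields a 14.4 kcal/mol barrier in electronic energy above the complex of the two partners at ωB97X-D/def2-TZVP//B3LYP-D3(BJ)/def2-SVP in the gas phase.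

What separates the two minima on these structures? The reference for this question is a reaction energy that comes to -50.8 kcal/mol in electronic energy between the minima at the two ends of the path at B3LYP-D3(BJ)/def2-SVP in the gas phase. The first single point brings a reaction energy that comes to -52.0 kcal/mol in electronic energy between the minima at the two ends of the path at B3LYP/6-31G(d)//B3LYP-D3(BJ)/def2-SVP in the gas phase. The second yields a reaction energy that comes to -45.8 kcal/mol in electronic energy between the minima at the two ends of the path at B3LYP-D3(BJ)/def2-TZVP//B3LYP-D3(BJ)/def2-SVP in the gas phase. The third comes to a reaction energy that comes to -46.8 kcal/mol in electronic energy between the minima at the two ends of the path at M06-2X/def2-TZVP//B3LYP-D3(BJ)/def2-SVP in the gas phase. The fourth gives a reaction energy that comes to -60.6 kcal/mol in electronic energy between the minima at the two ends of the path at PBE0-D3(BJ)/def2-SVP//B3LYP-D3(BJ)/def2-SVP in the gas phase. The fifth yields a reaction energy that comes to -51.6 kcal/mol in electronic energy between the minima at the two ends of the path at ωB97X-D/def2-TZVP//B3LYP-D3(BJ)/def2-SVP in the gas phase.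

The barriers can now be set against the value at the geometry's own level, one single point at a time and in the same order. For the first single point, going from B3LYP-D3(BJ)/def2-SVP to B3LYP/6-31G(d)//B3LYP-D3(BJ)/def2-SVP, in electronic energy in the gas phase, moves the barrier, counted from the complex of the two partners, by 0.8 kcal/mol: the two values count as about the same. In the second case, going from B3LYP-D3(BJ)/def2-SVP to B3LYP-D3(BJ)/def2-TZVP//B3LYP-D3(BJ)/def2-SVP, in electronic energy in the gas phase, moves the barrier, counted from the complex of the two partners, by 0.4 kcal/mol: the two values count as about the same. Turning to the third, going from B3LYP-D3(BJ)/def2-SVP to M06-2X/def2-TZVP//B3LYP-D3(BJ)/def2-SVP, in electronic energy in the gas phase, raises the barrier, counted from the complex of the two partners, by 3.1 kcal/mol. With the fourth, going from B3LYP-D3(BJ)/def2-SVP to PBE0-D3(BJ)/def2-SVP//B3LYP-D3(BJ)/def2-SVP, in electronic energy in the gas phase, lowers the barrier, counted from the complex of the two partners, by 3.5 kcal/mol. And with the fifth, going from B3LYP-D3(BJ)/def2-SVP to ωB97X-D/def2-TZVP//B3LYP-D3(BJ)/def2-SVP, in electronic energy in the gas phase, raises the barrier, counted from the complex of the two partners, by 3.1 kcal/mol.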